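`CC(=O)/[CH:2]=[N+:6](\C)[CH2-:8].C/[CH:7]=[N:4]/C`

Reading off the board, we have two dipoles that carry one varied group on C2: an acetyl group in `[CH2-:8]/[N+:6](C)=[CH:2]/C(C)=O` and a cyano group in `[CH2-:8]/[N+:6](C)=[CH:2]/C#N`. The rest of the two dipoles is alike. C2 is doubly bonded to N6, N6 carries a methyl group and the formal positive charge, and N6 is also bonded to C8, a methylene end with the formal negative charge. Both dipoles meet the same imine, `C/[CH:7]=[N:4]/C`, with a methyl group on C7 and another on N4. We write out the acetyl reaction as drawn: `CC(=O)/[CH:2]=[N+:6](\C)[CH2-:8].C/[CH:7]=[N:4]/C>>CC(=O)[C@H:2]1[N:6](C)[CH2:8][N:4](C)[C@H:7]1C`. Two bonds form, C2-C7 and C8-N4, and the double bonds C7-N4 and C2-N6 drop to single bonds. The product is drawn with a five-membered ring. The varied group stands directly on C2, an atom that takes a new bond.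

What does swapping one group for the other do to the barrier? Does the new bond at C2 respond, or the bond at the other end of the dipole? How evenly do the two bonds grow? And where does the step end?

We settle the ground rules for the energies: unless something else is named, barriers are counted from the separated molecules and given in electronic energy, in the gas phase, at ωB97M-V/def2-TZVP//B3LYP-D3(BJ)/def2-SVP. Now the swap itself. In the calculation, going from the cyano member to the acetyl member raises the barrier in electronic energy above the separated molecules at ωB97M-V/def2-TZVP//B3LYP-D3(BJ)/def2-SVP in the gas phase by 2.7 kcal/mol, from 4.9 kcal/mol to 7.6 kcal/mol.

Next we go to the saddle points. The cyano member passes through an endo transition state, and the acetyl member through an endo one in which the carbonyl group is turned s-cis to the reacting C2-N6 double bond. For how far each bond has come, the bond orders are of Wiberg's kind, in the IAO basis, at B3LYP-D3(BJ)/def2-SVP. In these structures, the transition state is early in both members.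

The bond at the carbon carrying the group is C2-C7, and we take it up now. The two members are about the same in the mean share of their change in bond order that the two forming bonds have made and the share of its change in bond order that C2-C7 has made, all at the transition state. Then we walk to the other end of the dipole, where C8 meets N4, and ask how far that bond has come. The share of its change in bond order that C8-N4 has made at the transition state of the cyano member, 34%, is smaller than that at the transition state of the acetyl member, 43%. Within the cyano member we can set the two new bonds side by side: at the transition state of the cyano member, C2-C7 and C8-N4 are about equally far along.

How evenly do the two bonds change in each member? The synchronicity at the transition state of the cyano member, 0.97, is larger than that at the transition state of the acetyl member, 0.87.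

Where does each path end? For the finished ring, the reaction energy in electronic energy between the separate, relaxed molecules of the two sides at ωB97M-V/def2-TZVP//B3LYP-D3(BJ)/def2-SVP in the gas phase for the cyano member, -51.1 kcal/mol, is lower than that for the acetyl member, -49.5 kcal/mol.

We take a second look at the two barriers. The barrier in electronic energy above the separated molecules at B3LYP-D3(BJ)/def2-SVP in the gas phase for the cyano member, 2.5 kcal/mol, is lower than that for the acetyl member, 3.7 kcal/mol.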